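At the reactant end of the path, before any bond has started to change, there are two separate molecules, `COC(=O)CC#[N+][S-]` and `C#Cc1ccncc1`. The whole step, with labels on the reacting atoms, is `COC(=O)C[C:1]#[N+:8][S-:7].c1cc([C:6]#[CH:5])ccn1>>COC(=O)C[c:1]1[n:8][s:7][cH:5][c:6]1-c1ccncc1`. As drawn, from left to right, this step is a 1,3-dipolar cycloaddition of a nitrile sulfide to an alkyne.

Take the sulfur-bearing molecule. Its reacting part is a chain of three atoms, C1, N8 and S7. C1 is joined to N8 by a triple bond, N8 carries the formal plus charge, and S7, at the end of the chain, carries the formal minus charge. S7 bears nothing besides N8, and N8 bears nothing beyond its two neighbours in the chain. C1 bears a methylene group, and that methylene carbon stands between C1 and the carbonyl carbon of a methyl ester.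

The other molecule is a pyridine with an alkyne on it. C5 and C6 are the two alkyne carbons, joined by a triple bond. C5 is the terminal one and bears a single hydrogen. C6 bears the pyridine ring, attached at the ring carbon opposite the ring nitrogen. That pyridine nitrogen takes no part in the bond changes as drawn.

Two bonds form in this step. C1-C6 forms between the carbon of the chain and the alkyne carbon that bears the pyridine ring. S7-C5 forms between the sulfur and the alkyne carbon that bears the hydrogen. No bond breaks. C1-N8 and C6-C5, both drawn triple on the left, stand on the right as bonds of the new ring, and S7 stays attached to N8 throughout.

The product is an isothiazole, a five-membered ring holding one sulfur and one nitrogen side by side. Its ring runs C1, N8, S7, C5, C6 and back to C1. The formal charges of the left side are gone from the drawing. On the ring, C1 keeps the methylene group with its ester, C6 keeps the pyridine ring, and C5 keeps its hydrogen. For a chemist planning a route, this is the placement to read off: the ester arm and the pyridine stand on adjacent ring carbons, and the ring hydrogen stands next to sulfur. The two new bonds are the ones to watch along the path.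

A bond's progress is the share made of its change in Wiberg bond order from end to end of the path; the energies, electronic, in the gas phase, at B3LYP-D3(BJ)/def2-SVP, count from the complex of the two partners. 13.4 kcal/mol up to the saddle point, -71.9 kcal/mol from end to end of the path. The saddle point has C1-C6 at 2.39 Å (bond order 0.20) and S7-C5 at 2.57 Å (bond order 0.30). On the mean the two forming bonds have come 20% of their way at the saddle point; the 205 steps of its class computed alike show a median of 18%, eight of ten between 16% and 20%: this step lies at the upper edge of that span, within a point of its end. Up to a reaction energy of -75.4 kcal/mol, their median, these steps make up the more downhill half, with saddle points at a median of 17%; the other half at 19%: in this class the bonds have come less far at the saddle points of the more downhill steps; this step is of the less downhill half. Beside two other classes computed alike, from the most downhill on, each with its median reaction energy and the median of how far the bonds have come at its saddle points: this step's class, 205 steps: -75.4 kcal/mol, 18%; a 4 pi electrocyclic ring closure of a pentadienyl cation, 43 steps: -19.5 kcal/mol, 29%; a 1,5-electrocyclisation of a vinyldiazo compound to a 3H-pyrazole, 58 steps: -2.4 kcal/mol, 41%. Within 2 points of the median of this step's class: there lie eight of ten or more of its steps, and so much a next step of the class has to allow for; less far the more downhill that next step is. On the same geometries the more reliable ωB97M-V/def2-TZVP gives this step a reaction energy of -81.3 kcal/mol. At ωB97M-V/def2-TZVP the median reaction energy for this step's class would be about -83 kcal/mol in place of -75.4 kcal/mol. At ωB97M-V/def2-TZVP the median reaction energy for the 1,5-electrocyclisation of a vinyldiazo compound to a 3H-pyrazole would be about -9 kcal/mol in place of -2.4 kcal/mol.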